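What does somebody see who has only this line to go on: `C/[N+:3]([CH2-:9])=[CH:6]\[C:8](C)=O.C1COC([C:5]#[CH:2])O1>>C[N:3]1[CH2:9][CH:2]=[C:5](C2OCCO2)[C@H:6]1[C:8](C)=O`? The forecaster thought at once of a three-atom dipole spanning C9, N3 and C6 that adds across a triple bond.

The step drawn here, read from left to right, is a 1,3-dipolar cycloaddition of an azomethine ylide to an alkyne.

Partner A is `[CH2-:9]/[N+:3](C)=[CH:6]/[C:8](C)=O`, which bears N3, C6, C8 and C9, and partner B is `[CH:2]#[C:5]C1OCCO1`, which bears C2 and C5. In the drawing, C9 is a methylene end with the formal negative charge. N3 holds the formal positive charge and a methyl group, and C6 bears an acetyl group through C8. C2 is the terminal carbon of the triple bond, and C5 carries the dioxolane ring. Two bonds must form, C6-C5 and C9-C2. The product holds a new five-membered ring with one nitrogen in it.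

What has to be known before anything can be said of the saddle point? The forecaster reasoned that the two ends of the dipole would differ a lot. It thought that C9 should carry most of the negative charge and be the more nucleophilic end. The acetyl group should draw charge toward its oxygen and leave C6 less nucleophilic. On the alkyne side the forecaster judged the dioxolane on C5 to be only weakly withdrawing. It also reasoned that C9 and C2 would be the two easiest atoms to bring into contact. The forecaster concluded that C9-C2 should be further along at the saddle point and that C6-C5 should stay longer.

And how high should the climb be? The forecaster reasoned that an essentially unactivated alkyne and a dipole tempered by its acyl group would fix the height of the barrier. What of the place of the saddle point along the path? The forecaster expected a strongly exothermic reaction, and it expected an early transition state with both forming bonds still long.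

Now the path itself: how many stages does it have? The path has a single stage, and its saddle point has a single imaginary frequency of 319i cm-1.

How long is each forming bond at that point? The bond joining the two substituted carbons comes out with a C6-C5 distance of 2.55 Å at the transition state.

The forecast of 2.50 Å for C6-C5 turned out 0.05 Å too short, which counts as a hit.

The bond to the terminal carbon comes out with a C9-C2 distance of 2.30 Å.

The forecast of 2.20 Å for C9-C2 turned out 0.10 Å too short, which counts as a hit.

Set side by side, C6-C5 at the transition state, 2.55 Å, is longer than C9-C2, 2.30 Å. The finished ring has a C6-C5 distance of 1.52 Å at the product end of the path and a C9-C2 distance of 1.50 Å.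

Which of the two stretches carries the motion across the saddle point? C6-C5 makes up 26% of the stretching of the two forming bonds in the imaginary mode, and C9-C2 makes up 74% of the stretching of the two forming bonds in the imaginary mode.

Next comes the energy. What follows is enthalpy at ωB97M-V/def2-TZVP on geometries from B3LYP-D3(BJ)/def2-SVP in the gas phase, with each barrier counted from the complex of the two partners, wherever nothing else is named. For the step as a whole the calculation has a -68.7 kcal/mol reaction energy at ωB97M-V/def2-TZVP//B3LYP-D3(BJ)/def2-SVP in the gas phase, in enthalpy, between the minima at the two ends of the path. Between the complex and the saddle point stands a barrier of 7.3 kcal/mol at ωB97M-V/def2-TZVP//B3LYP-D3(BJ)/def2-SVP in the gas phase, in enthalpy, above the complex of the two partners.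

The blind forecast of 14.0 kcal/mol for the barrier in enthalpy above the complex of the two partners at ωB97M-V/def2-TZVP//B3LYP-D3(BJ)/def2-SVP in the gas phase turned out 6.7 kcal/mol too high.

What do the frontier orbitals and the electrons do meanwhile? The gap from the HOMO of partner A to the LUMO of partner B at B3LYP-D3(BJ)/def2-SVP, 5.8 eV, and the gap from the HOMO of partner B to the LUMO of partner A at B3LYP-D3(BJ)/def2-SVP, 5.8 eV, are about the same. Bond orders are Wiberg bond orders in the IAO basis and charges are IAO charges, at B3LYP-D3(BJ)/def2-SVP. Between the partners, partner A has given up 0.11 e of charge at the transition state, and partner B has taken up 0.11 e of charge at the transition state.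

What remains to be asked is how far the bonds have come. Inside the partners the saddle point has C5-C2 with a bond order of 2.59 at the transition state, C6-C8 with a bond order of 1.15 and C9-N3 with a bond order of 1.39. Between them it has C6-C5 with a bond order of 0.19 and C9-C2 with a bond order of 0.27. C6-C5 has made 19% of its change in bond order, and C9-C2 has made 26% of its change in bond order. The pair comes with a synchronicity of 0.83 at the transition state, and on average the two forming bonds stand at 22% of their change in bond order at the transition state.

The blind forecast that the transition state would be early holds: the saddle point is early.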